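`[Rh+2:1]<-1<-2<-3<-4(<-[c]5(C)[c-]1(C)[c]4(C)[c]3(C)[c]25C)([O:6]C(C)=[O:5])<-[n:4]1c(cc(COc2cc(ccc2)F)nc1-c1nccc[cH:3]1)N(C)C`

On both sides of the step the pyrimidine ring stays on the metal through N4, and the ring of methylated carbons keeps its side-on hold on Rh1. The pyrimidine ring also keeps its three substituents: a dimethylamino group on the carbon beside N4, a pyridine ring on the carbon between the ring nitrogens, and a methylene group leading through an ether oxygen to a fluorinated phenyl ring. `[Rh+2:1]<-1<-2<-3<-4(<-[c]5(C)[c-]1(C)[c]4(C)[c]3(C)[c]25C)([O:6]C(C)=[O:5])<-[n:4]1c(cc(COc2cc(ccc2)F)nc1-c1nccc[cH:3]1)N(C)C>>[Rh+2:1]<-1<-2<-3<-4<-5([c:3]6c(-c7[n:4]1c(N(C)C)cc(COc1cc(ccc1)F)n7)nccc6)(<-[c]1([c]5([c-]2(C)[c]3(C)[c]41C)C)C)<-[O:6]=C([OH:5])C` What happens here is a carbon-hydrogen cleavage at rhodium in which a bound carboxylate takes the hydrogen. In the starting complex Rh1 carries pentamethylcyclopentadienyl and acetate. The origin of geometries and energies is OrbMol v2, a neural network potential. The system is a singly charged cation, treated without a counterion. In the drawing Rh1-C3 and H3-O5 form while C3-H3 breaks. C3 belongs to the pyridine ring and sits next to the carbon joined to the pyrimidine ring, with H3 as its hydrogen. The pyridine nitrogen lies on the opposite side of that carbon and stays away from the metal throughout. O6 is the acetate oxygen held by Rh1, and O5 is its partner on the same carbon. In the final form, Rh1, N4 and C3 belong to a new metal-containing ring, and the acetic acid formed remains on Rh1 through O6.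

Is C3 already near Rh1 before the step begins? Though it is not drawn, at the start C3 is in contact with Rh1. Rh1-C3 is 2.66 Å at the start, 2.22 Å at the saddle and 2.02 Å at the end. How far has the hydrogen travelled at the transition state, and where does it finish? At the start C3-H3 is 1.09 Å, at the transition state 1.31 Å; at the transition state H3-O5 is 1.33 Å, at the end 0.98 Å. How straight is its path between carbon and oxygen? The angle C3-H3-O5 is 167° at the saddle. Does the acetate loosen its hold on the metal as it takes up the hydrogen? Rh1-O6 goes from 2.06 Å at the start to 2.11 Å at the saddle and to 2.19 Å at the end. What angles open around Rh1 as the new ring forms? At the transition state the angle N4-Rh1-C3 is 76°, at the end 78°, and the angle O6-Rh1-C3 is 96° in the transition structure.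

What does the passage cost in energy? OrbMol v2 approximates ωB97M-V/def2-TZVPD; a small network taught at that level on like steps corrected its electronic energies. Zero-point energy is missing from the electronic energies, while a hydrogen moves in this step. The start is the form with one carboxylate arm free, and the cost of reaching it from the chelate is left out. The scale is gas-phase electronic energy, from the starting form. The profile opens with a climb of 9.0 kcal/mol to the saddle point. The barrier belongs to a single starting conformer. Counted from the start, the final form is 8.8 kcal/mol lower, and this final form faces a return barrier of 17.8 kcal/mol. The earlier and later steps of the cycle were not calculated.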